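What has to happen to the bonds in `CCC(=O)[N-:1][N+:6](C)=[CH2:4].COC[C:5]#[CH:9]>>CCC(=O)[N:1]1[N:6](C)[CH2:4][CH:9]=[C:5]1COC`, and what barrier does this step have in each of two kinds of calculation?

C4-C9 and N1-C5 are the two bonds to be made, and the drawing shows no bond broken outright; C4-N6 drops to a single bond, and C9-C5 goes from a triple to a double bond. As drawn, from left to right, this step is a 1,3-dipolar cycloaddition of an azomethine imine to an alkyne. The azomethine imine `[CH2:4]=[N+:6](C)[N-:1]C(=O)CC` has a negative formal charge on N1, which also carries a propanoyl group. N6 has the positive formal charge, carries a methyl group and is double-bonded to the methylene carbon C4. The alkyne `[CH:9]#[C:5]COC` has one hydrogen on C9 and a methoxymethyl group on C5. The product `CCC(=O)[N:1]1[C:5](COC)=[CH:9][CH2:4][N:6]1C` is neutral and contains a new five-membered ring made of N1, N6, C4, C9 and C5. In it, C4 is a methylene carbon bonded to N6 and C9, C9 bears one hydrogen, C5 bears the methoxymethyl group and N1, and N1 bears the propanoyl group, N6 and C5.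

Barriers from the separated molecules, in electronic energy, in the gas phase, on geometries optimised at B3LYP-D3(BJ)/def2-SVP. At M06-2X/def2-TZVP this step's barrier is 12.3 kcal/mol, at ωB97M-V/def2-TZVP 11.6 kcal/mol: a move by -0.7 kcal/mol. In its class the 392 steps computed alike have a median move of -1.1 kcal/mol; the middle eight tenths reach from -1.6 kcal/mol to -0.5 kcal/mol: this step lies inside that span. For a next step computed alike, put the ωB97M-V/def2-TZVP barrier at the M06-2X/def2-TZVP barrier plus the class's median, allowance 0.6 kcal/mol: eight of ten or more of the counted steps lay inside. The bare distance between this step's two barriers is 0.7 kcal/mol; the median puts the sum at 11.2 kcal/mol, a distance of 0.4 kcal/mol: within the allowance. This step is itself among the 392 steps counted.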